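In the step `CC(=O)c1ccc([C:9]2([C:6](=[O:4])[N-:2][Br:8])CCC2)cc1>>CC(=O)c1ccc([C:9]2([N:2]=[C:6]=[O:4])CCC2)cc1.[Br-:8]`, one bond forms and two break: C9-N2 forms, while C9-C6 and N2-Br8 break. C6-N2 rises to a double bond, and the product carries C9 on the nitrogen of an isocyanate group. The negative charge drawn on N2 in the reactant ends on Br8 in the bromide ion. A second reaction runs from `CC(C)(C)[C:9]1([C:6](=O)[N-:2][Br:8])CCC1` to `CC(C)(C)C1(N=C=O)CCC1` and bromide, and its changing bonds carry the same labels. Both reactants hold a four-membered carbon ring.

One group separates the two reactions: the group on C9. In the 4-acetylphenyl member, C9 is bonded to a carbon of a benzene ring that carries an acetyl group at the para position. In the tert-butyl member, C9 is bonded to a carbon bearing three methyl groups. The varied group sits directly on the atom that gains C9-N2 and loses C9-C6. N2-Br8 stands at the other end of the amide unit, with C6 between it and C9.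

What does this exchange do to the barrier? How do C9-C6 and C9-N2 stand at the transition state, the two bonds on the atom that carries the change? What happens at N2-Br8? And where does each reaction end?

For the energies, unless something else is named, barriers are counted from the reactant at its lowest located minimum and given in electronic energy, in a conductor-like polarizable continuum model of water, at ωB97M-V/def2-TZVP//B3LYP-D3(BJ)/ma-def2-SVP (with p functions on hydrogen); the geometries were optimised in that medium too. Going from the 4-acetylphenyl member to the tert-butyl member lowers the barrier in electronic energy above the reactant at its lowest located minimum at ωB97M-V/def2-TZVP//B3LYP-D3(BJ)/ma-def2-SVP (with p functions on hydrogen) in a conductor-like polarizable continuum model of water by 1.8 kcal/mol, from 19.5 kcal/mol to 17.7 kcal/mol.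

The inquiry now moves to the transition state of each member, where the bonds at C9 and N2 are in motion. The bond orders are of Wiberg's kind, in the IAO basis and the charges are IAO charges, at B3LYP-D3(BJ)/ma-def2-SVP (with p functions on hydrogen). The two bonds on C9 come up for the 4-acetylphenyl member: at the transition state of the 4-acetylphenyl member, C9-C6 is further along than C9-N2. Attention then moves to N2-Br8, the bond with C6 between it and C9. N2-Br8 is further along than C9-N2 at the transition state of the 4-acetylphenyl member, and at the transition state of the 4-acetylphenyl member, N2-Br8 is further along than C9-C6. The tert-butyl member answers the same question about that bond: at the transition state of the tert-butyl member, N2-Br8 is further along than C9-N2, and at the transition state of the tert-butyl member, N2-Br8 is further along than C9-C6.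

Setting the two members side by side, the two members are about the same in the share of its change in bond order that C9-N2 has made, the share of its change in bond order that C9-C6 has made, the share of its change in bond order that N2-Br8 has made, the charge on C9, the charge on C6 and the charge on N2, all at the transition state. Along the path, the transition state is central in both members. The departing atom remains to compare: the 4-acetylphenyl member shows a charge of -0.66 e on Br8 at the transition state of the 4-acetylphenyl member, and the tert-butyl member shows a charge of -0.68 e on Br8 at the transition state of the tert-butyl member.

The end of the reaction comes next: the reaction energy in electronic energy between the separate, relaxed molecules of the two sides at ωB97M-V/def2-TZVP//B3LYP-D3(BJ)/ma-def2-SVP (with p functions on hydrogen) in a conductor-like polarizable continuum model of water for the 4-acetylphenyl member, -37.6 kcal/mol, is higher than that for the tert-butyl member, -43.6 kcal/mol. The final comparison returns to the barrier: the barrier in electronic energy above the reactant at its lowest located minimum at B3LYP-D3(BJ)/ma-def2-SVP (with p functions on hydrogen) in a conductor-like polarizable continuum model of water for the 4-acetylphenyl member, 14.0 kcal/mol, and that for the tert-butyl member, 13.0 kcal/mol, are about the same.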